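`C1CC[S:4]C1.CCC[C@@H:9](C)[Br:7]`

Notes to self on this step, structures before anything else. C9 carries a methyl group, a propyl chain, a hydrogen and Br7. The sulfide partner is a saturated ring of five atoms, one sulfur and four carbons. S4 is that sulfur, with a methylene group on each side.

The whole step as drawn: `C1CC[S:4]C1.CCC[C@@H:9](C)[Br:7]>>CCC[C@H:9](C)[S+:4]1CCCC1.[Br-:7]`

S4-C9 forms and C9-Br7 breaks. On the right, S4 bears three carbons, two from the ring plus C9, and carries a formal positive charge, with Br7 as a free bromide anion. The left side is neutral; the right side is a cation and an anion. The step drawn here, read from left to right, is a bimolecular alkylation of a sulfide by an alkyl halide to a sulfonium salt.

The forecaster reasoned that sulfur would attack C9 from the side opposite Br7, inverting that center. The forecaster thought the methyl group and the propyl chain on C9 would raise the barrier somewhat. The forecaster reasoned that bromide would leave readily and that a large, polarizable sulfur would attack from a distance, so C9-Br7 should change before S4-C9. The transition state should be roughly central. The path should run in one continuous stage through a single saddle point.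

Now for the path itself. What follows is electronic energy at B3LYP-D3(BJ)/ma-def2-SVP (with p functions on hydrogen) in a conductor-like polarizable continuum model of acetonitrile wherever nothing else is named, with each barrier counted from the complex of the two partners; the geometries were optimised in that medium too. Bond orders are Wiberg bond orders in the IAO basis and charges are IAO charges.

Take the distances from C9 to S4 and Br7: 24% into the stretch of the path in which the bonds change, the electronic energy at B3LYP-D3(BJ)/ma-def2-SVP (with p functions on hydrogen) in a conductor-like polarizable continuum model of acetonitrile stands at 12.3 kcal/mol above the complex of the two partners; S4-C9 is 3.00 Å long (bond order 0.08), C9-Br7 is 2.47 Å long (0.61).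

Where does the transition state lie? The transition state lies at 46% of the stretch of the path in which the bonds change. For the position of the saddle point, the blind forecast that the transition state would be central holds: judged by how far the bond changes have come at the transition state, 46% on average (under 40% early, over 60% late), the transition state is central; the per cent of the stretch says where it lies on the way, which is another measure.

How high is it? The calculation gives a 21.3 kcal/mol barrier in electronic energy above the complex of the two partners at ωB97M-V/def2-TZVP//B3LYP-D3(BJ)/ma-def2-SVP (with p functions on hydrogen) in a conductor-like polarizable continuum model of acetonitrile. Right next to it stands a 15.3 kcal/mol barrier in electronic energy above the complex of the two partners at B3LYP-D3(BJ)/ma-def2-SVP (with p functions on hydrogen) in a conductor-like polarizable continuum model of acetonitrile. The blind forecast of 24.0 kcal/mol for the barrier in electronic energy above the complex of the two partners at B3LYP-D3(BJ)/ma-def2-SVP (with p functions on hydrogen) in a conductor-like polarizable continuum model of acetonitrile was 8.7 kcal/mol too high.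

How far along the path does each bond reach its midpoint? C9-Br7 is half changed at 37% of the stretch of the path in which the bonds change, and S4-C9 is half changed at 62% of that stretch. As for the sequence of these two bonds, the blind forecast that C9-Br7 would change before S4-C9 along the path has the numbers leaning in its favor: they put C9-Br7 ahead, though not by enough on every measure for a firm call. On the shape of the path: the forecast that the path would run in one stage holds: along the path the bonds change in one stage.

Back to S4-C9 and C9-Br7: 99% into the stretch of the path in which the bonds change, the electronic energy at B3LYP-D3(BJ)/ma-def2-SVP (with p functions on hydrogen) in a conductor-like polarizable continuum model of acetonitrile stands at 0.7 kcal/mol above the complex of the two partners; S4-C9 is 2.05 Å long (bond order 0.83), C9-Br7 is 3.24 Å long (0.02).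

At 99% of that stretch the path is not yet at its end: the energy there lies 8.2 kcal/mol above the minimum at the product end of the path. The step comes to a -7.5 kcal/mol reaction energy in electronic energy between the minima at the two ends of the path at B3LYP-D3(BJ)/ma-def2-SVP (with p functions on hydrogen) in a conductor-like polarizable continuum model of acetonitrile.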